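The forecaster could see the structures and the two bonds that change; it could see no computed number. The reaction as drawn is `c1cc(ccc1)[C@@]1([C@@H](C[N:4](CCC[CH2:6][Br:3])C1)c1ccc(C(C(F)(F)F)(C(F)(F)F)O)cc1)C>>c1([C@@]2([C@H](c3ccc(cc3)C(O)(C(F)(F)F)C(F)(F)F)C[N+:4]3([CH2:6]CCC3)C2)C)ccccc1.[Br-:3]`. The drawing shows a displacement of bromide by an amine of the same chain, which closes a ring. In the reactant N4 belongs to a ring and carries a chain of four carbon atoms, whose terminal carbon C6 bears Br3. In the product N4 bears a positive formal charge and belongs to two rings, and bromide stands apart as an anion. The newly closed ring has five atoms. N4-C6 forms and C6-Br3 breaks.

The forecaster reasoned that the lone pair of N4 would attack C6 from behind the carbon-bromine bond. The forecaster judged that a primary carbon and a good leaving group would make the substitution itself favourable. The forecaster argued that a neutral molecule would here give a cation and an anion; it reasoned that only electrostatic attraction would pay for that separation at the transition state. That cost was thought to keep the barrier from being small. The tether should help, since no penalty for bringing two molecules together would apply. A ring of this size should fall short of a linear arrangement of nitrogen, carbon and bromine, at some cost. The forecaster thought the distant hydroxyl group too far from the departing bromide to help much. The aryl group should have only a weak inductive influence on N4. The forecaster pictured a late transition state with C6-Br3 strongly stretched and N4-C6 fairly advanced.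

The geometries and energies rest on OrbMol v2, a neural network potential. Counting starts at the minimum at the start of the path, in gas-phase free energy (low modes treated after Grimme, at 298 K and 1 atm), save where noted. For the height of the step, the calculation arrives at a barrier that comes to 24.9 kcal/mol. The blind forecast of 23.0 kcal/mol for the barrier came out 1.9 kcal/mol too low. Between reactant and products there stands a reaction energy that comes to 2.7 kcal/mol between the minima at either end, with the products still together as an ion pair. A single starting conformer stands behind the barrier.

Next come the two changing bonds. The bond orders are Wiberg's, computed with GFN2-xTB. The saddle point carries a bond order of 0.53 for C6-Br3 at the saddle and a bond order of 0.36 for N4-C6. The optimised reactant has C6-Br3 of length 1.95 Å at the path's start. The computed saddle point has a C6-Br3 distance of 2.51 Å in the transition structure. The guess of 2.55 Å for C6-Br3 turned out 0.04 Å too long. The product structure shows an N4-C6 length of 1.51 Å in the path's last minimum. The saddle point, for its part, has N4-C6 at 1.99 Å at the saddle. The guess of 2.05 Å for N4-C6 proved 0.06 Å too long. The potential was trained to match ωB97M-V/def2-TZVPD. The uphill reaction energy belongs to the gas phase. A polar solvent stabilises the ammonium and bromide ions, and there such a ring closure runs downhill.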